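`N[CH-:7][NH+:4]=[CH2:2].C[C:3]1(C)O[CH2:9]1`

Start with the ring of five atoms in which the bonds change: C7, N4, C2, C9 and C3. You can find all five in the reaction as drawn, `N[CH-:7][NH+:4]=[CH2:2].C[C:3]1(C)O[CH2:9]1>>C[C:3]1(C)O[CH2:9][CH2:2][NH:4][CH:7]1N`.

Take the two molecules on the left one at a time. In `[CH2:2]=[NH+:4][CH-:7]N` the chain runs from an amino group to C7, which bears the formal negative charge, then to N4, which bears the formal positive charge, and on by a double bond to the methylene end, C2. In `C[C:3]1(C)[CH2:9]O1` you have a three-membered ring of one oxygen, C3 and C9; C3 bears two methyl groups and C9 is a methylene carbon.

Now look at the right-hand side. What has to happen? The oxygen stays bonded to C3 and to C9, but the C3-C9 bond breaks. C3-C7 forms, C9-C2 forms, and C2-N4 drops to a single bond. So two bonds form and one breaks. The drawn product is a six-membered ring that holds the oxygen, C3, C9, C2, N4 and C7, with the amino group still on C7 and both methyl groups still on C3.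

That leaves you three things to ask. Where on the path does the transition state lie? How high is it? And do the bonds change together or one after the other?

One convention for the energies: the level is B3LYP-D3(BJ)/def2-SVP in the gas phase and the energies are given in electronic energy, unless something else is named; a barrier is counted from the complex of the two partners. One for the bonds: the bond orders are of Wiberg's kind, in the IAO basis and the charges are IAO charges.

Keep your eye on three bonds, C3-C7, C9-C2 and C3-C9, and on the energy beside them. In the calculation, at 1% of the stretch of the path in which the bonds change the electronic energy at B3LYP-D3(BJ)/def2-SVP in the gas phase is 29.6 kcal/mol above the complex of the two partners, with C3-C7 at 2.63 Å (bond order 0.04), C9-C2 at 2.50 Å (0.07), C3-C9 at 1.55 Å (0.93).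

Next, look for the top of the climb. Where is it? The transition state lies at 27% of the stretch of the path in which the bonds change, and judged by how far the bond changes have come, the transition state is early. How high is it? The calculation arrives at a barrier in electronic energy above the complex of the two partners at B3LYP-D3(BJ)/def2-SVP in the gas phase that comes to 47.1 kcal/mol. Beside that value stands a barrier in electronic energy above the complex of the two partners at ωB97M-V/def2-TZVP//B3LYP-D3(BJ)/def2-SVP in the gas phase that comes to 50.0 kcal/mol.

What do the atoms look like up there? Turn to the same three bonds at the saddle point. At 27% of the stretch of the path in which the bonds change the electronic energy at B3LYP-D3(BJ)/def2-SVP in the gas phase is 47.1 kcal/mol above the complex of the two partners, with C3-C7 at 2.47 Å (bond order 0.26), C9-C2 at 2.24 Å (0.37), C3-C9 at 1.81 Å (0.58).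

Note that the point at 27% of that stretch is not the path's end: its energy stands 111.8 kcal/mol above the minimum at the product end of the path. The reaction as drawn carries a reaction energy in electronic energy between the minima at the two ends of the path at B3LYP-D3(BJ)/def2-SVP in the gas phase that comes to -64.7 kcal/mol.

Do the bonds change together or one after the other? What does the profile as a whole look like? The path runs in one stage. Compare two of the bonds at the saddle point. C3-C9 and C9-C2 are about equally far along at the transition state. And for all three bonds, take the place where each one reaches its midpoint: C3-C7 is half changed at 43% of the stretch of the path in which the bonds change, C9-C2 is half changed at 34% of that stretch and C3-C9 is half changed at 32% of that stretch.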